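Study notes, azide step. The forecaster could see the structures, the bonds that change, the level, the medium and what was asked. It could see no number of the calculation.

The step as drawn: `COCc1cn[c:7]([N:4]=[N+:9]=[N-:8])[n:3]c1>>COCc1cn[c:7]2[n:4][n:9][n:8][n:3]2c1`. As drawn, from left to right, this step is an azide-tetrazole ring closure.

Reading the drawing: the left side is a six-membered ring with two ring nitrogens, one of them N3, and C7 lies between those two. C7 carries the azide chain N4, N9, N8, with N8 at its free end. The azide has a formal plus on N9 and a formal minus on N8, and the right side is drawn with neither. A methoxymethyl group stands on the ring carbon across from C7. On the right side N8 is bonded to N3, so a five-membered ring of N3, C7, N4, N9 and N8 is fused to the six-membered one. One bond forms, N3-N8, and none breaks as drawn.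

The forecaster pictured N8 swinging in toward N3 while the azide bends. It reasoned that a lone pair on N3 and the azide pi system would reorganize into the new ring. The forecaster thought that the two ring nitrogens would drain electron density from C7 and make N3 a weak donor. It expected that weakness to raise the barrier. The forecaster judged that the methoxymethyl group would be too remote to help or hinder. For the forming N3-N8 bond it expected a length roughly midway between the open separation in the reactant and the single-bond length of the product. That position should make the transition state central, with the azide already bent and partial charge on the ring nitrogen. The forecaster concluded that the electron-poor ring would set the size of the barrier.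

Now the calculation. The saddle point has a single imaginary frequency of 310i cm-1. The path runs in one stage.

How high is the climb to it? Here the level is ωB97M-V/def2-TZVP//B3LYP-D3(BJ)/def2-SVP in the gas phase, energies are told in enthalpy and a barrier is measured from the reactant at its lowest located minimum, save where something else is named. The calculation gives a barrier of 22.8 kcal/mol in enthalpy above the reactant at its lowest located minimum at ωB97M-V/def2-TZVP//B3LYP-D3(BJ)/def2-SVP in the gas phase. The blind forecast of 22.0 kcal/mol for the barrier in enthalpy above the reactant at its lowest located minimum at ωB97M-V/def2-TZVP//B3LYP-D3(BJ)/def2-SVP in the gas phase lies 0.8 kcal/mol under the calculated value and counts as a hit. Across the whole step it has a reaction energy of 0.7 kcal/mol in enthalpy between the reactant and the product, each at its lowest located minimum at ωB97M-V/def2-TZVP//B3LYP-D3(BJ)/def2-SVP in the gas phase.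

How far apart are the two atoms of the new bond at the saddle point? The optimised structure has N3-N8 at 1.94 Å at the transition state. The forecast of 1.98 Å for N3-N8 is 0.04 Å longer than the calculated value and counts as a hit. The closed ring comes with N3-N8 at 1.35 Å at the product end of the path.

Now bonding and charges. The bond orders are of Wiberg's kind, in the IAO basis and the charges are IAO charges, at B3LYP-D3(BJ)/def2-SVP. The two atoms of the new bond carry -0.33 e on N3 at the reactant end of the path and -0.12 e on N8. Next along the path come -0.19 e on N3 at the transition state and -0.06 e on N8. For the bonds themselves the structure shows N3-N8 with a bond order of 0.47, C7-N4 with a bond order of 1.21 and N9-N8 with a bond order of 2.08. Measured from end to end of the path, N3-N8 stands at 38% of its change in bond order. As to the transition state's place on the path, the blind forecast that the transition state would be central does not hold: this is an early transition state.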